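An acetyl group and an amino group sit at the two ends of the nitrogen-nitrogen double bond in the reactant of the step `N/[N:7]=[N:8]/[C:4](=O)[CH3:6]>>N[N:7]([N:8]=[C:4]=O)[CH3:6]`. The steps of its class are taken from two public data sets and computed anew: those in which the same pattern of bonds between the same elements forms, breaks and changes in order. The reactant is an open, uncharged chain whose heavy atoms run from the methyl carbon C6 through the carbonyl carbon C4 to N8, N7 and the amino nitrogen, with the carbonyl oxygen as the one branch, on C4. C4 bears three neighbours: C6, the oxygen and N8. N8 bears no hydrogen; it has a single bond to C4 and a double bond to N7. N7 also bears no hydrogen, and its only other neighbour is the amino nitrogen with its two hydrogens. C6 carries three hydrogens and is separated from N7 by two atoms, C4 and N8. Reactant and product hold the same atoms, so the step is an isomerisation, and the methyl group is what changes its place. The C6-C4 bond breaks and the C6-N7 bond forms, which takes the methyl group from the carbonyl carbon to N7. In the same step C4-N8 rises to a double bond and N8-N7 drops to a single bond. At the saddle point C6, C4, N8 and N7 form a ring of four atoms. The amino group and the carbonyl oxygen stay on the atoms that bear them as drawn. The product is new in two places: an isocyanate group, with C4 doubly bonded to both N8 and the oxygen, and a nitrogen N7 that bears the methyl group, the amino group and N8 through three single bonds. Both barriers are electronic energies in the gas phase, counted from the minimum at the reactant end of the path, on geometries from B3LYP-D3(BJ)/def2-SVP. 81.4 kcal/mol at B3LYP/def2-SVP, 80.6 kcal/mol at B3LYP-D3(BJ)/def2-SVP: this step's barrier moves by -0.8 kcal/mol between the two. Of its class 30 steps are computed alike: for them that move has a median of -0.5 kcal/mol, and eight of ten lie between -1.1 kcal/mol and +0.3 kcal/mol: this step lies inside that span. Between B3LYP/def2-SVP and B3LYP-D3(BJ)/def2-SVP the class's median move is small, -0.5 kcal/mol: on a next step of this class computed alike it is the allowance that counts: 0.8 kcal/mol around the barrier at B3LYP/def2-SVP with the median added, as in eight of ten or more of these steps. This step's own sum, 80.9 kcal/mol, misses its barrier at B3LYP-D3(BJ)/def2-SVP by 0.3 kcal/mol: within the allowance; without the median added the miss is 0.8 kcal/mol; this step is one of the 30 steps counted.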